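Every bond and every ring stay in place across this step, and start and end are drawn alike: `[cH:1]1[c:9]([c:6](ccc1)[Cl:8])-[c:4]1[cH:7]c(nc2c([n+]([O-])c[cH:2][c:5]21)-c1c(cccc1F)F)C1CCN(C(C)=O)CC1`. The core is a fused heteroaromatic pair of rings that carries an oxide on a ring nitrogen, a difluorophenyl group on the carbon beside that nitrogen, and an acetyl-capped piperidine joined through a ring carbon. On C4 of this core sits a chlorophenyl ring, and the moving part is that ring, turning about C9-C4. The step is a biaryl-type turn through the plane. Around C9-C4, C5 belongs to a fused ring, C7 bears a hydrogen, C6 bears a chlorine and C1 bears a hydrogen. OrbMol v2 (a neural network potential) produced both geometries and energies. Going through the plane brings C6 past C7 and C1 past C5.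

The forecaster, given only the drawing and the motion, compared the site to the position beside the ring fusion in naphthalene, with C4 flanked by C7 and by the fusion atom C5, whose neighbouring carbon carries the peri hydrogen H2. The chlorophenyl ring was judged to have one real ortho substituent, the chlorine on C6, and this passage was read as the easier way through, with the bulky chlorine going by the less crowded side and the small H1 meeting H2. The forecaster still considered the passage strained, taking the contact between H1 and the peri hydrogen as the main cost and the chlorine against H7 as a further charge. Relief was anticipated from opening the exocyclic angles at C4 and C9, bending the bond out of the plane and stretching C9-C4, and for that reason the costs were not added in full. Conjugation gained in the flat form was thought small and offset by the electron-poor core. The oxide, the difluorophenyl group and the acetyl-capped piperidine were dismissed as remote, weak electronic influences. At the start the forecaster pictured the rings almost square to each other, pushed there by the peri hydrogen and the chlorine, with residual conjugation and a weak attraction between chlorine and hydrogen holding the twist a little short of that.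

The scale is gas-phase electronic energy, from the starting minimum, unless noted. The computation shows a climb of 20.7 kcal/mol in electronic energy to the saddle point, alongside a barrier of 22.1 kcal/mol in free energy at 298 K, low modes after Grimme. One starting conformer stands behind the barrier. For the barrier in electronic energy the guess was 17.0 kcal/mol, 3.7 kcal/mol too low. End minus start comes to 0.1 kcal/mol in electronic energy, and the two count as level. The free energy of the step at 298 K comes to 0.0 kcal/mol. The potential approximates ωB97M-V in def2-TZVPD. Geometry supplies the second test of the forecast. At the top of the barrier the angle between the two ring planes comes to 9°; it is about 70° in the starting form and about 75° in the final form. The guess of 78° for the twist at the start was about 8° too wide. The torsion angle C6-C9-C4-C5 measures 168° at the top of the barrier. C9-C4 goes from 1.49 Å through 1.51 Å at the top of the barrier to 1.49 Å. The angle C6-C9-C4 is 123° in the starting form, 126° at the top of the barrier and 122° in the final form. Where C6 passes C7, Cl8···H7 closes to 2.26 Å at the top of the barrier, and where C1 passes C5, H1···H2 closes to 1.67 Å at the top of the barrier. Only this passage was computed, not the one that brings C6 past C5.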